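`C1CC1[N+:2](=[CH2:6])[O-:4].FC(F)(F)[C:1]#[CH:3]`

Student: When somebody quotes "the barrier" of this cycloaddition, which number is meant?

Tutor: Look at the ring in which the bonds change. At the transition state the reacting atoms C6, N2, O4, C3 and C1 form a ring of five. The one partner, `C1CC1[N+:2](=[CH2:6])[O-:4]`, carries a methylene end C6, a positively charged N2 with a cyclopropyl group, and a negatively charged O4. The other, `FC(F)(F)[C:1]#[CH:3]`, is an alkyne whose C1 bears the trifluoromethyl group, while C3 bears a hydrogen. C6-C1 forms and O4-C3 forms. C6-N2 drops to a single bond, and the triple bond of the alkyne is drawn as a double bond in `FC(F)(F)C1=CON(C2CC2)C1`. That is one saddle point. How high does it lie, and how does the answer depend on the way of counting?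

A convention comes before any energy: unless something else is named, an energy here is an electronic energy at ωB97M-V/def2-TZVP on geometries from B3LYP-D3(BJ)/def2-SVP in the gas phase, and a barrier is counted from the separated molecules. On that footing the calculation finds a barrier in electronic energy above the separated molecules at ωB97M-V/def2-TZVP//B3LYP-D3(BJ)/def2-SVP in the gas phase that comes to 7.4 kcal/mol.

Now go through the other ways of counting, each in its turn. With the vibrations at rest counted in, the same saddle point has a barrier in electronic energy with zero-point energy above the separated molecules at ωB97M-V/def2-TZVP//B3LYP-D3(BJ)/def2-SVP in the gas phase that comes to 8.5 kcal/mol. The thermal terms come next, and going from electronic energy to enthalpy at B3LYP-D3(BJ)/def2-SVP in the gas phase moves the barrier, counted from the separated molecules, by 0.8 kcal/mol, which counts as about the same. What does the free energy do? Here going from electronic energy to free energy (harmonic, 1 atm) at B3LYP-D3(BJ)/def2-SVP in the gas phase raises the barrier, counted from the separated molecules, by 12.6 kcal/mol. The soft vibrations can be handled in another way, and then going from electronic energy to free energy (low modes after Grimme, 1 atm) at B3LYP-D3(BJ)/def2-SVP in the gas phase raises the barrier, counted from the separated molecules, by 13.7 kcal/mol.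

One choice is left, the standard state. It is the agreed concentration or pressure at which every species is taken to be present when such a value is quoted. For the harmonic treatment at the other standard state, the computed value is a barrier in free energy (harmonic, 1 M) above the separated molecules at ωB97M-V/def2-TZVP//B3LYP-D3(BJ)/def2-SVP in the gas phase that comes to 18.0 kcal/mol.

Next keep the geometries and change the level of theory: with the saddle point and the minima on both sides kept as optimised at B3LYP-D3(BJ)/def2-SVP, the barrier in electronic energy above the separated molecules in the gas phase comes to 2.8 kcal/mol at B3LYP-D3(BJ)/def2-SVP, 2.5 kcal/mol at B3LYP-D3(BJ)/6-31G(d), 8.2 kcal/mol at M06-2X/def2-TZVP, 4.8 kcal/mol at ωB97X-D/def2-SVP and 7.4 kcal/mol at ωB97M-V/def2-TZVP. Set against the level of the geometry, in electronic energy in the gas phase, the change from B3LYP-D3(BJ)/def2-SVP to B3LYP-D3(BJ)/6-31G(d)//B3LYP-D3(BJ)/def2-SVP moves the barrier, counted from the separated molecules, by 0.4 kcal/mol, which counts as about the same. For the next functional, in electronic energy in the gas phase, the change from B3LYP-D3(BJ)/def2-SVP to M06-2X/def2-TZVP//B3LYP-D3(BJ)/def2-SVP raises the barrier, counted from the separated molecules, by 5.4 kcal/mol. Likewise, in electronic energy in the gas phase, the change from B3LYP-D3(BJ)/def2-SVP to ωB97X-D/def2-SVP//B3LYP-D3(BJ)/def2-SVP raises the barrier, counted from the separated molecules, by 2.0 kcal/mol.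

Ask of every quoted number which kind, which zero and which level it belongs to. My own choice for your notes is a barrier in free energy (low modes after Grimme, 1 M) above the separated molecules at ωB97M-V/def2-TZVP//B3LYP-D3(BJ)/def2-SVP in the gas phase that comes to 19.2 kcal/mol.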